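The bonds to be made and broken, named by their atom labels, can be read straight from this drawing: `CC[C@@H:7](C)[c:1]1[n:6][o:9][c:4](=O)[o:5]1>>CC[C@@H:7](C)[N:6]=[C:1]=[O:5].O=[C:4]=[O:9]`. As drawn, from left to right, this step is a loss of carbon dioxide from a dioxazolone to an isocyanate (the Lossen type). The new bond is C7-N6. Three bonds are gone on the product side: C7-C1, N6-O9 and C4-O5. The starting material is a five-membered ring of C1, N6, O9, C4 and O5, with a carbonyl oxygen on C4 and an open alkyl chain attached to C1 through C7. C7 carries one hydrogen, a methyl group and an ethyl group. C7 leaves C1 and passes to N6, taking those three groups with it. N6 had O9 as its ring neighbour, and in the product C7 holds that place. One product is the isocyanate, an open molecule in which C1 stands between N6 and O5, with C7 on N6. O5 ends up on C1 alone, and C1-O5 rises to a double bond. The other product is carbon dioxide, made up of C4, O9 and the carbonyl oxygen that C4 already carried. O9-C4 rises to a double bond. Reaction energies are differences between the separate, relaxed molecules of the two sides; both levels are run on one set of geometries, from B3LYP-D3(BJ)/def2-SVP; electronic energies in the gas phase are used throughout. At B3LYP-D3(BJ)/def2-SVP this step's reaction energy is -40.4 kcal/mol; at ωB97M-V/def2-TZVP it is -37.0 kcal/mol: the reaction energy shifts by +3.4 kcal/mol. For this class (256 counted steps), the shift has a median of +3.1 kcal/mol, eight of ten from +2.8 kcal/mol to +3.5 kcal/mol; this step, one of those counted, lies inside that span. With a further step of this class in hand, add 3.1 kcal/mol to the value at B3LYP-D3(BJ)/def2-SVP, and the result estimates that step's reaction energy at ωB97M-V/def2-TZVP, allowing 0.4 kcal/mol, that span's farthest reach from its median; it is the shift's spread that the margin measures: how near either level comes to the true value is another matter. On this step: -40.4 kcal/mol plus 3.1 kcal/mol gives -37.3 kcal/mol, against -37.0 kcal/mol at ωB97M-V/def2-TZVP, 0.3 kcal/mol away, inside the margin.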